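Look at what sits around the reacting atoms in `[CH2:7]=[S+:4][O-:9].c1cncc([C:2]#[CH:8])c1>>c1cncc([C:2]2=[CH:8][CH2:7][S:4][O:9]2)c1`. On the left is a three-atom unit: C7 is a methylene end, double-bonded to S4, which carries a formal plus charge, and S4 also holds O9, which carries a formal minus charge. On the right, a pyridine ring hangs directly on C2, one end of the alkyne, while C8, the other end, carries a hydrogen. The product has a five-membered ring of C2, C8, C7, S4 and O9, with the pyridine ring on C2, right next to O9. Two bonds form: C7-C8 and O9-C2. C7-S4 drops to a single bond, and the product has a double bond between C2 and C8. As drawn, from left to right, this step is a 1,3-dipolar cycloaddition of a sulfine (a thiocarbonyl oxide) to an alkyne.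

What does it cost to reach the saddle point, and how much energy comes back at the product? How much do those two numbers depend on the level chosen? The saddle point and the minima on both sides were optimised at B3LYP-D3(BJ)/def2-SVP, and every other level here is a single point on those geometries. Unless something else is named, an energy here is an electronic energy at B3LYP-D3(BJ)/def2-SVP in the gas phase, and a barrier is counted from the separated molecules. For the step as optimised, the calculation gives a barrier in electronic energy above the separated molecules at B3LYP-D3(BJ)/def2-SVP in the gas phase that comes to 9.9 kcal/mol. The two sides of the reaction then stand apart by a reaction energy of -66.4 kcal/mol in electronic energy between the separate, relaxed molecules of the two sides at B3LYP-D3(BJ)/def2-SVP in the gas phase.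

Now keep the functional and change the basis set. This single point yields a barrier in electronic energy above the separated molecules at B3LYP-D3(BJ)/def2-TZVP//B3LYP-D3(BJ)/def2-SVP in the gas phase that comes to 15.4 kcal/mol. Beside it stands a reaction energy of -47.4 kcal/mol in electronic energy between the separate, relaxed molecules of the two sides at B3LYP-D3(BJ)/def2-TZVP//B3LYP-D3(BJ)/def2-SVP in the gas phase. In electronic energy in the gas phase, the change from B3LYP-D3(BJ)/def2-SVP to B3LYP-D3(BJ)/def2-TZVP//B3LYP-D3(BJ)/def2-SVP raises the barrier, counted from the separated molecules, by 5.5 kcal/mol.

The remaining single point, on the same structures, delivers a barrier in electronic energy above the separated molecules at ωB97X-D/def2-TZVP//B3LYP-D3(BJ)/def2-SVP in the gas phase that comes to 21.3 kcal/mol. For the two sides of the reaction it has a reaction energy of -51.4 kcal/mol in electronic energy between the separate, relaxed molecules of the two sides at ωB97X-D/def2-TZVP//B3LYP-D3(BJ)/def2-SVP in the gas phase. In electronic energy in the gas phase, the change from B3LYP-D3(BJ)/def2-SVP to ωB97X-D/def2-TZVP//B3LYP-D3(BJ)/def2-SVP raises the barrier, counted from the separated molecules, by 11.4 kcal/mol.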